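Exam question: trace the step `[CH2:8]=[NH+:2][CH2-:4].COc1cccc([C:9]#[CH:6])c1>>COc1cccc([C:9]2=[CH:6][CH2:8][NH:2][CH2:4]2)c1` from the reactant end of its path to the product end, and say where the transition state lies and how high it stands.

Answer: at the reactant end the two partners are as drawn. `[CH2:8]=[NH+:2][CH2-:4]` is a chain of three heavy atoms, C8, N2 and C4. C8 is doubly bonded to N2, which carries a positive formal charge and a hydrogen; C4 is singly bonded to N2 and carries a negative formal charge. In `[CH:6]#[C:9]c1cccc(OC)c1` the triple bond joins C6, which carries a hydrogen, to C9, which carries a benzene ring with a methoxy group in the meta position.

The step drawn here, read from left to right, is a 1,3-dipolar cycloaddition of an azomethine ylide to an alkyne.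

The product side of the drawing, `COc1cccc([C:9]2=[CH:6][CH2:8][NH:2][CH2:4]2)c1`, holds a ring of five atoms: C9, C6, C8, N2 and C4. Two bonds form: C8-C6 joins one end of the chain to the hydrogen-bearing alkyne carbon, and C4-C9 joins the other end to the alkyne carbon with the benzene ring. In the same drawing C8-N2 drops to a single bond, and C6-C9 is double where it was triple. N2 keeps its hydrogen, and the formal charges on N2 and C4 are gone. C6 and C9 stay bonded to each other throughout the drawing, as do C8 and N2, and N2 and C4. The methoxy group and the benzene ring stay as drawn on both sides.

From here on the path is told in energies and bond orders. Unless something else is named, an energy here is an electronic energy at B3LYP-D3(BJ)/def2-SVP in the gas phase, and a barrier is counted from the complex of the two partners. The bond orders are of Wiberg's kind, in the IAO basis.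

Where does the transition state lie? 22% of the stretch of the path in which the bonds change lies before the transition state. Look at C8 with C6 and at C4 with C9: 25% of the way along the stretch of the path in which the bonds change the electronic energy at B3LYP-D3(BJ)/def2-SVP in the gas phase lies 2.7 kcal/mol above the complex of the two partners; C8-C6 measures 2.38 Å (bond order 0.27), C4-C9 measures 2.58 Å (0.18).

How high does the transition state stand? The calculation gives a barrier of 2.7 kcal/mol in electronic energy above the complex of the two partners at B3LYP-D3(BJ)/def2-SVP in the gas phase. Beside it stands a barrier of 4.0 kcal/mol in electronic energy above the complex of the two partners at ωB97M-V/def2-TZVP//B3LYP-D3(BJ)/def2-SVP in the gas phase.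

How far do the two forming bonds stand in bond order at the transition state? At the transition state the two forming bonds stand, on average, at 17% of their change in bond order; under 40% counts as early and over 60% as late, so it is early; the per cent of the stretch measures something else, the place on the way.

The path has a single stage. Then look again at C8-C6 and C4-C9: 98% of the way along the stretch of the path in which the bonds change the electronic energy at B3LYP-D3(BJ)/def2-SVP in the gas phase lies 64.0 kcal/mol below the complex of the two partners; C8-C6 measures 1.56 Å (bond order 0.98), C4-C9 measures 1.64 Å (0.92).

The point at 98% of that stretch is not the path's end: its energy stands 14.9 kcal/mol above the minimum at the product end of the path. The step has a reaction energy in electronic energy between the minima at the two ends of the path at B3LYP-D3(BJ)/def2-SVP in the gas phase that comes to -78.9 kcal/mol.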